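Problem. Consider the rearrangement `[H]/[N:9]=[CH:4]/[O:1][CH:7](C)O>>C[CH:7](O)[NH:9][CH:4]=[O:1]`, in which a carbon group is handed from oxygen to nitrogen. How high is the barrier above the reactant, and how long are C7-N9 and C7-O1 at the transition state?

The saddle point and the energies are the RGD1 data set's: electronic energies at B3LYP-D3/TZVP in the gas phase, each side as the set optimised it. The set assigned the saddle point to this reaction with a trained classifier and reports no path followed from it at a DFT level. Bond orders (Wiberg, IAO basis) and IAO charges are ours, at B3LYP-D3(BJ)/def2-SVP on the set's geometries.

Which bonds change? In the reactant C7, which carries a methyl and a hydroxyl group, is bonded to O1, and O1 is bonded to C4, which is double-bonded to N9. In the product C7 is bonded to N9 and C4 is double-bonded to O1. C7-N9 forms and C7-O1 breaks. C4-O1 rises to a double bond, and C4-N9 drops to a single bond.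

What kind of transition state is this? The reacting atoms C7, O1, C4 and N9 form a ring of four atoms.

What would one expect from the structures alone? The forecaster reasoned that such a shift would be costly for a plain alkyl group. It reasoned that the hydroxyl and methyl groups on the migrating carbon should stabilise positive charge there. The forecaster pictured a cation-like fragment sliding over an anion-like one, which should bring the barrier down. Charge separation was expected to remain expensive. Both partial bonds should therefore be long, the forecaster thought. It reasoned that the stable amide should make the breaking bond the shorter of the two.

How high is the barrier? The calculation finds a barrier above the reactant that comes to 44.0 kcal/mol. The blind forecast of 41.0 kcal/mol for the barrier came out 3.0 kcal/mol too low.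

What of the other direction? The step has a reaction energy that comes to -8.9 kcal/mol. For the back reaction this leaves a 52.9 kcal/mol reverse barrier above the product.

How long are the two partial bonds? The optimised saddle point shows lengths of 2.46 Å for C7-N9 and 2.31 Å for C7-O1 at the transition state. For the forming bond, the forecast of 2.30 Å for C7-N9 came out 0.16 Å too short. The forecast of 2.15 Å for C7-O1 came out 0.16 Å too short.

In short: a barrier of 44.0 kcal/mol above the reactant at B3LYP-D3/TZVP; C7-N9 at 2.46 Å and C7-O1 at 2.31 Å at the transition state.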